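`C[C@@H:1]1[C:6](=O)[CH:4]=[C:9]1c1c(F)c(F)c(F)c(F)c1F`

What does swapping the group on C9 from pentafluorophenyl to 3-(trifluoromethyl)phenyl do to the barrier of this ring opening?

Let us begin with the drawing, before any energy. The pentafluorophenyl member is `C[C@@H:1]1[C:6](=O)[CH:4]=[C:9]1c1c(F)c(F)c(F)c(F)c1F>>C/[CH:1]=[C:9](/c1c(F)c(F)c(F)c(F)c1F)[CH:4]=[C:6]=O`, and the other member starts from `C[C@@H:1]1[C:6](=O)[CH:4]=[C:9]1c1cccc(C(F)(F)F)c1`. Both reactants are four-membered ring ketones. Going round the ring, C1 bears the methyl group and a hydrogen, C6 bears the carbonyl oxygen, C4 bears a hydrogen, and C9 bears the aryl group. Only that aryl group differs between the two members. C6-C1 is the one bond that breaks. The group that varies stands on C9, and C9 is bonded to C1, one end of the breaking bond. As drawn, C9-C1 rises to a double bond, C4-C9 drops to a single bond and C6-C4 rises to a double bond.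

Here is what a forecaster expected from the structures alone. The forecaster reasoned that an electron-poor aryl group should help the transition state slightly through induction, and that the pentafluorophenyl group would withdraw more strongly than the other. The forecaster argued that the ortho fluorines would twist the pentafluorophenyl ring out of plane and leave less conjugation to lose, while the meta-substituted ring would lie coplanar. The forecaster concluded that the pentafluorophenyl member would have the lower barrier, and that the gap would be small since the group would sit remote from the breaking bond, a mistaken premise, as the group stands on C9, next to that bond.

Energies are given in electronic energy at ωB97M-V/def2-TZVP//B3LYP-D3(BJ)/def2-SVP in the gas phase, unless something else is named, and a barrier is counted from the reactant at its lowest located minimum. On the direction of the effect, the blind forecast that the pentafluorophenyl member would have the lower barrier does not hold: the barrier in electronic energy above the reactant at its lowest located minimum at ωB97M-V/def2-TZVP//B3LYP-D3(BJ)/def2-SVP in the gas phase for the 3-(trifluoromethyl)phenyl member, 31.2 kcal/mol, is lower than that for the pentafluorophenyl member, 33.7 kcal/mol. In the calculation, the barrier in electronic energy above the reactant at its lowest located minimum at ωB97M-V/def2-TZVP//B3LYP-D3(BJ)/def2-SVP in the gas phase of the 3-(trifluoromethyl)phenyl member lies 2.5 kcal/mol below that of the pentafluorophenyl member. For the size of that gap, the blind forecast of 1.5 kcal/mol for the gap by which the pentafluorophenyl member would lie below the other, both barriers taken in electronic energy above the reactant at its lowest located minimum at ωB97M-V/def2-TZVP//B3LYP-D3(BJ)/def2-SVP in the gas phase, came out 4.0 kcal/mol too large.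

Now look at each member's transition state. The question to ask there concerns C6-C1, the breaking bond, and the two carbons at its ends. Charges are IAO charges and bond orders are Wiberg bond orders in the IAO basis, at B3LYP-D3(BJ)/def2-SVP. With those terms in place, the two members are about the same in the share of its change in bond order that C6-C1 has made, the charge on C6 and the charge on C1, all at the transition state.

Next, ask where each step ends. Here the reaction energy in electronic energy between the separate, relaxed molecules of the two sides at ωB97M-V/def2-TZVP//B3LYP-D3(BJ)/def2-SVP in the gas phase for the pentafluorophenyl member, 1.3 kcal/mol, and that for the 3-(trifluoromethyl)phenyl member, 1.2 kcal/mol, are about the same. Finally, take the method that produced the geometries, where the barrier in electronic energy above the reactant at its lowest located minimum at B3LYP-D3(BJ)/def2-SVP in the gas phase for the pentafluorophenyl member, 30.7 kcal/mol, is higher than that for the 3-(trifluoromethyl)phenyl member, 28.4 kcal/mol.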